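The forecaster thought of a very potent acylating agent on seeing the structures. Here they are, left side and right side: `O=c1[nH]c(=O)n(COCC[OH:6])cc1F.Cn1cc[n+:4]([C:3](C)=O)c1.CC(=O)[O-:1]>>C[C:3](=O)[O:6]CCOCn1cc(F)c(=O)[nH]c1=O.CC(=O)[OH:1].Cn1cc[n:4]c1`. The forecaster was given the drawings, the changing bonds, the method and what was asked, and no number. The step is an acyl transfer from an acyl imidazolium ion to an alcohol, with a carboxylate taking the proton.

I read the drawing and commit to it. The substrate ends in a hydroxyl group, O6-H6. The acetyl methylimidazolium carries its acetyl carbon C3 on the ring nitrogen N4, and the ring bears the positive charge. The acetate carries the negative charge, and O1 is one of its oxygens. O6-C3 forms. H6-O1 forms. C3-N4 breaks. O6-H6 breaks.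

Now the forecast, step by step. The forecaster reasoned that the charged ring would pull electron density from C3. It reasoned that C3-N4 would be long and weak for an amide-like link. The alcohol should be a modest nucleophile on its own. Acetate should give O6 substantial alkoxide character as H6 shifts toward O1. Attack and proton transfer should be coupled. In the gas phase the reactants should lie as a tightly bound ion pair. That attraction should partly remain at the transition state. It would make the barrier larger than the electrophilicity alone would suggest. The main cost should be pyramidalising C3 and bending the carbonyl group. The forecaster concluded with one figure for the barrier. The leaving group should be so good that C3-N4 would be stretched beyond its reactant length at the saddle point. O6-C3 should stand clearly longer than a finished single bond. The forecaster guessed a length for each of these two bonds.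

Now I turn to the calculation. The source of both geometries and energies is OrbMol v2 (a neural network potential). The potential was built to copy ωB97M-V/def2-TZVPD. A small network taught on like steps at the potential's target DFT level corrected the electronic energies. Gas-phase electronic energy is meant, counted from the reactant-side minimum; in that minimum the molecules form a single complex.

How high is the climb? The calculation returns a 9.1 kcal/mol barrier. The blind guess of 11.0 kcal/mol for the barrier was 1.9 kcal/mol too high. For the whole step I write down a reaction energy of -17.6 kcal/mol from start to end of the path, where the products stay together as one complex. One arrangement and conformer of the partners was followed, and a lower one is not ruled out.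

Now the bonds, one at a time. GFN2-xTB yielded the bond orders, of Wiberg's kind.

I take the proton. For the bond it leaves I note an O6-H6 distance of 0.99 Å at the start of the path. The saddle point shows O6-H6 of length 1.20 Å in the transition structure and H6-O1 at 1.21 Å in the transition structure. There I also note a bond order of 0.40 for O6-H6 and a bond order of 0.43 for H6-O1. The acid on the right has H6-O1 measuring 0.98 Å at the end of the path.

Then the new bond to the acetyl carbon. The ester on the right has O6-C3 at 1.37 Å at the product end. The optimised saddle point has a bond order of 0.39 for O6-C3 at the transition state and O6-C3 at 1.86 Å in the transition state. The forecast of 1.78 Å for O6-C3 came out 0.08 Å too short.

That leaves the bond to the ring. I begin with a C3-N4 length of 1.46 Å at the path's reactant end. The saddle point has a bond order of 0.79 for C3-N4 at the transition state and C3-N4 at 1.54 Å at the transition state. The forecast of 1.62 Å for C3-N4 was 0.08 Å too long. Zero-point energy is not part of the electronic energies, and a hydrogen moves in this step. The path ends with the imidazole off the carbon, and a shallow adduct in between cannot be ruled out at the reference level.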